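The bonds to be made and broken are read from the reaction as drawn, `O=[C:1]=[CH:7]Cl.COC(C[CH:8]=[O:9])OC>>COC(C[C@@H:8]1[C@@H:7](Cl)[C:1](=O)[O:9]1)OC`: C7-C8 and C1-O9 are the two new bonds, C7-C1 drops to a single bond, and C8-O9 drops to a single bond. The step drawn here, read from left to right, is a [2+2] cycloaddition of a ketene with a carbonyl compound to a beta-lactone. On the reactant side stands the ketene `O=[C:1]=[CH:7]Cl`, in which C1 is the central carbon of two adjacent double bonds, one to C7 and one to an oxygen that carries no label. The other molecule is the aldehyde `COC(C[CH:8]=[O:9])OC`, with C8 as its carbonyl carbon and O9 as its carbonyl oxygen. On the product side stands one molecule, `COC(C[C@H:8]1[O:9][C:1](=O)[C@@H:7]1Cl)OC`, which has a four-membered ring. The new bond C7-C8 joins the end carbon of the ketene to the carbonyl carbon of the aldehyde, and the new bond C1-O9 joins the central ketene carbon to the aldehyde oxygen. The unlabelled oxygen remains a carbonyl oxygen at C1, and O9 is the ring oxygen of the ester group. C7 bears a chlorine and a hydrogen. C8 bears a hydrogen and a chain that ends in a carbon with two methoxy groups. The product is drawn with a defined configuration at C7 and at C8, its two stereocentres. Geometries, harmonic frequencies and energies are all computed at B3LYP-D3(BJ)/def2-SVP in the gas phase; each reaction energy is the difference between the separate, relaxed molecules of the two sides: what the product side has, less what the reactant side has; in this class two molecules become one; 298.15 K, every species an ideal gas at 1 atm. This step has an electronic reaction energy of -39.8 kcal/mol; in free energy it stands at -21.8 kcal/mol: a correction of +18.0 kcal/mol. +14.1 kcal/mol is the entropy term by itself: two freely moving molecules have become one, which trades translation and rotation for vibration; the rest of the correction, +3.9 kcal/mol, is zero-point energy and thermal enthalpy. Over 22,021 computed steps of every class in which two molecules become one (up to 28 non-hydrogen atoms), the correction has a median of +18.1 kcal/mol, and four in five lie between +16.1 kcal/mol and +19.7 kcal/mol; where no class is known, add 18.1 kcal/mol to the electronic reaction energy and keep a margin of 2.0 kcal/mol. That count is mostly of cycloadditions, though, and a whole class of any kind can lie outside its margin, often at about 15 kcal/mol. Among 383 counted steps of this class the median correction is +18.2 kcal/mol; +17.1 kcal/mol to +19.0 kcal/mol holds four in five; this step's own correction lies inside that range. To estimate the reaction energy in free energy of a further step of this class, add 18.2 kcal/mol to its electronic reaction energy and allow 1.1 kcal/mol, as far as that range reaches from the median; what the margin covers is the correction's spread, not the error of a reaction energy. The coarser rule, worked on this step, gives -21.7 kcal/mol where the calculation has -21.8 kcal/mol: 0.1 kcal/mol apart, inside the coarser rule's margin of 2.0 kcal/mol. By the class's rule the estimate is -39.8 kcal/mol plus 18.2 kcal/mol, or -21.6 kcal/mol: a gap of 0.2 kcal/mol to the computed -21.8 kcal/mol, inside that rule's margin of 1.1 kcal/mol; on this step the rule by the count of molecules is the closer of the two.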